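Start with the drawing and look at what sits on the reacting atoms: `C[C:2]([O:8][CH2:5][C:6](c1ccc(F)cc1)=[CH2:1])=[S:4]>>C[C:2](=[O:8])[S:4][CH2:1][C:6](c1ccc(F)cc1)=[CH2:5]`. You can see that C2 carries a methyl group, a double bond to S4 and a single bond to O8. O8 is joined to the methylene carbon C5, and C5 is joined to C6. C6 bears a fluorophenyl ring and a double bond to the methylene end C1.

As drawn, from left to right, this step is a concerted [3,3] rearrangement of an O-allylic thiono compound to the S-allylic thiolo compound.

Which bonds must change? S4-C1 forms and O8-C5 breaks. C2-O8 rises to a double bond and S4-C2 drops to a single bond. C5-C6 rises to a double bond and C6-C1 drops to a single bond. The methyl group on C2 and the fluorophenyl ring on C6 stay in place in the drawn structures.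

What would you expect from these structures alone? The forecaster argued that a carbon-oxygen double bond with a carbon-sulfur single bond should be clearly more stable than a carbon-sulfur double bond with a carbon-oxygen single bond. It expected a step that releases energy, so the transition state should be early. The forecaster pictured sulfur as large and soft, with long bonds. It reasoned that the short O8-C5 would have to stretch before the ring could close through the long contact to S4. The forecaster concluded that O8-C5 should change before S4-C1. The forecaster expected a single stage with no intermediate. The forecaster guessed the barrier from this family of shifts, assuming no strong polar assistance.

Turn now to the calculation. Unless something else is named, an energy here is an electronic energy at B3LYP-D3(BJ)/def2-SVP in the gas phase, and a barrier is counted from the minimum at the reactant end of the path. This step's numbers are for its chair transition state. The bond orders are of Wiberg's kind, in the IAO basis.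

Keep your eye on S4-C1 and O8-C5 in the calculation: at 25% of the stretch of the path in which the bonds change the electronic energy at B3LYP-D3(BJ)/def2-SVP in the gas phase is 28.3 kcal/mol above the minimum at the reactant end of the path, with S4-C1 at 2.63 Å (bond order 0.22), O8-C5 at 1.81 Å (0.55).

Where does the transition state lie? The transition state comes at 32% of the stretch of the path in which the bonds change. The blind forecast that the transition state would be early does not hold: judged by how far the bond changes have come at the transition state, 40% on average (under 40% early, over 60% late), the transition state is central; the per cent of the stretch says where it lies on the way, which is another measure.

How do the two bonds stand at that saddle point? At the transition state, O8-C5 is further along than S4-C1. On the sequence, the blind forecast that O8-C5 would change before S4-C1 along the path has the numbers leaning in its favour: they put O8-C5 ahead, though not by enough on every measure for a firm call.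

How high is the saddle point? The calculation gives a barrier in electronic energy above the minimum at the reactant end of the path at ωB97M-V/def2-TZVP//B3LYP-D3(BJ)/def2-SVP in the gas phase that comes to 32.6 kcal/mol. For the path itself, the optimised structures yield a barrier in electronic energy above the minimum at the reactant end of the path at B3LYP-D3(BJ)/def2-SVP in the gas phase that comes to 29.0 kcal/mol. The blind forecast of 27.0 kcal/mol for the barrier in electronic energy above the minimum at the reactant end of the path at B3LYP-D3(BJ)/def2-SVP in the gas phase came out 2.0 kcal/mol too low, which counts as a hit. The blind forecast that the path would run in one stage holds: the path has a single stage.

Beyond the saddle point, return to S4-C1 and O8-C5: at 51% of the stretch of the path in which the bonds change the electronic energy at B3LYP-D3(BJ)/def2-SVP in the gas phase is 25.5 kcal/mol above the minimum at the reactant end of the path, with S4-C1 at 2.44 Å (bond order 0.52), O8-C5 at 2.11 Å (0.20). The point at 51% of that stretch is not the path's end: its energy stands 37.1 kcal/mol above the minimum at the product end of the path. The computed step has a -11.6 kcal/mol reaction energy in electronic energy between the minima at the two ends of the path at B3LYP-D3(BJ)/def2-SVP in the gas phase.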